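Which bonds have to be made and broken in `C=CC[N+:6](=[CH2:8])[O-:7].NC(=O)[CH:9]=[CH2:5]>>C=CC[N:6]1[CH2:8][CH2:5][C@H:9](C(N)=O)[O:7]1`?

The step drawn here, read from left to right, is a 1,3-dipolar cycloaddition of a nitrone to an alkene.

Two bonds form: C8-C5 and O7-C9. C8-N6 drops to a single bond, and C5-C9 drops to a single bond. No pair of atoms comes apart in this step.

What does each molecule bring to these changes? The left-hand molecule is the nitrone, and its reacting unit runs C8, N6, O7. C8 is a methylene end doubly bonded to N6. N6 carries the formal positive charge. O7 is singly bonded to N6 and carries the formal negative charge. N6 also bears an allyl group, whose own carbon-carbon double bond stands as drawn on both sides of the arrow. The partner is acrylamide. Its methylene end C5 is doubly bonded to C9, and C9 bears one hydrogen and the primary amide group. The bonds of the amide group stand on no list of changes.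

Which end of the alkene goes to which end of the nitrone? The methylene end C5 is joined to the methylene end C8, and the amide-bearing C9 is joined to O7.

What is new in the product? It has a saturated ring of five atoms: N6, C8, C5, C9 and O7, with N6-O7 as one of its sides. The formal charges are gone, and N6 is a neutral ring nitrogen that keeps the allyl group. C9 now bears O7, the amide group and one hydrogen, and it is a stereocentre, drawn with one configuration.

Both barriers are electronic energies in the gas phase, counted from the complex of the two partners, on geometries from B3LYP-D3(BJ)/def2-SVP. The barriers here count from the complex to which the two molecules first bind: at B3LYP-D3(BJ)/def2-SVP it lies 11.3 kcal/mol below them, and from them the barrier would read -1.0 kcal/mol, a negative number. The depth of the complex is no sharp number here: in a double-zeta basis close partners borrow each other's basis functions, and that lowers both the complex and the transition state by a few kcal/mol against the separated molecules.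

This step's barrier is 10.3 kcal/mol at B3LYP-D3(BJ)/def2-SVP and 13.0 kcal/mol at B3LYP-D3(BJ)/def2-TZVP: it moves by +2.7 kcal/mol. Among the 386 steps of its class computed alike the median move is +2.5 kcal/mol; between +1.7 kcal/mol and +3.1 kcal/mol lie eight of ten: this step lies inside that span. Add the class's median to a barrier at B3LYP-D3(BJ)/def2-SVP: in eight of ten or more of these steps the sum lay within 0.8 kcal/mol of the barrier at B3LYP-D3(BJ)/def2-TZVP; on a next step of the class allow for as much. This step's own sum, 12.8 kcal/mol, misses its barrier at B3LYP-D3(BJ)/def2-TZVP by 0.2 kcal/mol: within the allowance; with nothing added the two barriers lie 2.7 kcal/mol apart; this step is itself among the 386 steps counted.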